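Question: for the ring closure `C[C:5](=[C:2]=N)[CH:7]=[C:8](C)C>>[H]/N=[C:2]1\[C:5](C)=[CH:7][C:8]1(C)C`, how high is the barrier, and how does that number move from one level of theory to another?

Answer. One bond has to be made: C8-C2 forms. It joins the dimethyl-bearing carbon C8 at one end of the carbon chain to C2, the carbon that carries the nitrogen at the other end. No bond is broken outright. Three bonds along the chain are redrawn. C5-C2 drops to a single bond. C5-C7 rises to a double bond. C8-C7 drops to a single bond. The double bond from C2 to nitrogen is drawn on both sides of the arrow, and the methyl groups on C5 and C8 stay where they are. The open-chain reactant is `C[C:5](=[C:2]=N)[CH:7]=[C:8](C)C` and the cyclic product is `[H]/N=[C:2]1\[C:5](C)=[CH:7][C:8]1(C)C`. At the saddle point the reacting atoms C2, C5, C7 and C8 form a ring of four atoms.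

The saddle point and the minima on both sides of it were optimised at B3LYP-D3(BJ)/def2-SVP, and the other levels are single points on those structures. Two things are open. What does each level give for the climb to the saddle point? What does each level give for the energy between the two ends of the path?

A convention comes before any energy: the level is B3LYP-D3(BJ)/def2-SVP in the gas phase and the energies are given in electronic energy, unless something else is named; a barrier is counted from the minimum at the reactant end of the path.

The barriers are told at the geometry's own level, then with the dispersion term left out, then at the third level. By the calculation, keeping the structures of the saddle point and of the minima on both sides as B3LYP-D3(BJ)/def2-SVP gave them, the barrier in electronic energy above the minimum at the reactant end of the path in the gas phase is 35.6 kcal/mol at B3LYP-D3(BJ)/def2-SVP, 36.2 kcal/mol at B3LYP/def2-SVP and 38.0 kcal/mol at M06-2X/def2-TZVP.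

The reaction energies go in the same order. The calculation gives a reaction energy in electronic energy between the minima at the two ends of the path at B3LYP-D3(BJ)/def2-SVP in the gas phase that comes to -1.4 kcal/mol. The second level yields a reaction energy in electronic energy between the minima at the two ends of the path at B3LYP/def2-SVP//B3LYP-D3(BJ)/def2-SVP in the gas phase that comes to -1.1 kcal/mol. The third level yields a reaction energy in electronic energy between the minima at the two ends of the path at M06-2X/def2-TZVP//B3LYP-D3(BJ)/def2-SVP in the gas phase that comes to -1.4 kcal/mol.

Now the shifts against the geometry's own level. For the dispersion term, at B3LYP-D3(BJ)/def2-SVP, in electronic energy, the D3(BJ) dispersion term moves the barrier, counted from the minimum at the reactant end of the path, by 0.6 kcal/mol, which counts as about the same. For the third level, going from B3LYP-D3(BJ)/def2-SVP to M06-2X/def2-TZVP//B3LYP-D3(BJ)/def2-SVP, in electronic energy in the gas phase, raises the barrier, counted from the minimum at the reactant end of the path, by 2.4 kcal/mol.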